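`CC(C)Cc1ccc[n:4]c1.[CH2:1]1[O:6][O:2]1`

Start at the nitrogen. N4 is the ring nitrogen of a pyridine and carries no group of its own. Both of its ring neighbours are carbons bearing a hydrogen. The isobutyl group is attached to the ring carbon beyond one of those neighbours, so it stands two bonds away from N4. The oxidant is a three-membered ring of one carbon and two oxygens. Its carbon, C1, is a methylene, and its oxygens are O6 and O2. The whole change as drawn is `CC(C)Cc1ccc[n:4]c1.[CH2:1]1[O:6][O:2]1>>CC(C)Cc1ccc[n+:4]([O-:6])c1.[CH2:1]=[O:2]`.

As drawn, from left to right, this step is an oxidation of a pyridine at nitrogen to its N-oxide by a dioxirane.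

Reading across the arrow, N4-O6 forms, O6-O2 breaks and O6-C1 breaks. O2-C1 rises to a double bond, and C1 leaves with O2 as formaldehyde. The product ring has a formal positive charge on N4 and a formal negative charge on O6. How high is the barrier to this change, and how far does that number depend on the level used? What does the reaction energy come to at each level?

The saddle point and the minima on both sides were optimised at B3LYP-D3(BJ)/def2-SVP, and every other level here is a single point on those geometries. What follows is electronic energy at B3LYP-D3(BJ)/def2-SVP in the gas phase, with each barrier counted from the separated molecules, wherever nothing else is named.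

Begin with a change of basis set alone: going from B3LYP-D3(BJ)/def2-SVP to B3LYP-D3(BJ)/def2-TZVP//B3LYP-D3(BJ)/def2-SVP, in electronic energy in the gas phase, moves the barrier, counted from the separated molecules, by 0.2 kcal/mol: the two values count as about the same. The next single point changes the functional and keeps the basis set: going from B3LYP-D3(BJ)/def2-SVP to PBE0-D3(BJ)/def2-SVP//B3LYP-D3(BJ)/def2-SVP, in electronic energy in the gas phase, raises the barrier, counted from the separated molecules, by 3.7 kcal/mol. With both changed, going from B3LYP-D3(BJ)/def2-SVP to PBE0-D3(BJ)/def2-TZVP//B3LYP-D3(BJ)/def2-SVP, in electronic energy in the gas phase, raises the barrier, counted from the separated molecules, by 4.3 kcal/mol. The last single point brings in another functional and another basis set: going from B3LYP-D3(BJ)/def2-SVP to ωB97X-D/6-311+G(d,p)//B3LYP-D3(BJ)/def2-SVP, in electronic energy in the gas phase, raises the barrier, counted from the separated molecules, by 5.9 kcal/mol.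

How high, then, is the saddle point at each level? On the geometries optimised at B3LYP-D3(BJ)/def2-SVP, the saddle point's and those of the minima on both sides, the barrier in electronic energy above the separated molecules in the gas phase comes to 9.1 kcal/mol at B3LYP-D3(BJ)/def2-SVP, 9.3 kcal/mol at B3LYP-D3(BJ)/def2-TZVP, 12.8 kcal/mol at PBE0-D3(BJ)/def2-SVP, 13.4 kcal/mol at PBE0-D3(BJ)/def2-TZVP and 15.0 kcal/mol at ωB97X-D/6-311+G(d,p).

Now the two ends of the path, the pyridine and the oxidant on one side, the two products on the other. For this pair of sides the calculation has a reaction energy of -34.8 kcal/mol at B3LYP-D3(BJ)/def2-SVP in the gas phase, in electronic energy, between the separate, relaxed molecules of the two sides. With the basis set changed, next comes a reaction energy of -33.5 kcal/mol at B3LYP-D3(BJ)/def2-TZVP//B3LYP-D3(BJ)/def2-SVP in the gas phase, in electronic energy, between the separate, relaxed molecules of the two sides. The change of functional brings a reaction energy of -33.4 kcal/mol at PBE0-D3(BJ)/def2-SVP//B3LYP-D3(BJ)/def2-SVP in the gas phase, in electronic energy, between the separate, relaxed molecules of the two sides. With both changed, the step shows a reaction energy of -31.1 kcal/mol at PBE0-D3(BJ)/def2-TZVP//B3LYP-D3(BJ)/def2-SVP in the gas phase, in electronic energy, between the separate, relaxed molecules of the two sides. The last single point has a reaction energy of -32.7 kcal/mol at ωB97X-D/6-311+G(d,p)//B3LYP-D3(BJ)/def2-SVP in the gas phase, in electronic energy, between the separate, relaxed molecules of the two sides.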